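In `[O-:1][N+:2]#[C:4]C(F)(F)F` the carbon C4 carries a trifluoromethyl group and is joined through N2 to the terminal oxygen O1, which bears the formal negative charge. In `O=C1[CH:9]=[CH:3]C(=O)C(Br)=C1` the reacting carbons C3 and C9 each bear one hydrogen and each stand next to a carbonyl group. The bromine sits on the other double bond of the six-membered ring, on the carbon beyond the carbonyl group next to C3.

Which bonds must change? C4-C9 forms and O1-C3 forms. C9-C3 drops to a single bond, and C4-N2 drops to a double bond. The product `O=C1C=C(Br)C(=O)[C@@H:3]2[O:1][N:2]=[C:4](C(F)(F)F)[C@H:9]12` has a new five-membered ring joined to the old six-membered one along C3 and C9.

How high should the climb be? The forecaster reasoned that the trifluoromethyl group pulls electron density out of the one partner. It thought that the two carbonyl groups and the bromine leave the other partner's double bond electron poor as well. A pairing of that kind should cost something extra over an addition to an electron-rich alkene. The forecaster judged the oxygen-bearing partner to be reactive by nature and cheap to distort, but on balance it expected a barrier toward the upper side of the range it thought typical.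

How much energy should be set free? The forecaster argued that trading pi bonds for two sigma bonds would release a great deal, and it expected the lost conjugation of the ring to trim this somewhat.

Before any energy a convention is needed: the level is ωB97M-V/def2-TZVP//B3LYP-D3(BJ)/def2-SVP in the gas phase and the energies are given in electronic energy, unless something else is named; a barrier is counted from the separated molecules. For the saddle point the calculation finds a 10.4 kcal/mol barrier in electronic energy above the separated molecules at ωB97M-V/def2-TZVP//B3LYP-D3(BJ)/def2-SVP in the gas phase. On the climb, the blind forecast of 14.0 kcal/mol for the barrier in electronic energy above the separated molecules at ωB97M-V/def2-TZVP//B3LYP-D3(BJ)/def2-SVP in the gas phase was 3.6 kcal/mol too high. The two sides are linked by a reaction energy in electronic energy between the separate, relaxed molecules of the two sides at ωB97M-V/def2-TZVP//B3LYP-D3(BJ)/def2-SVP in the gas phase that comes to -45.0 kcal/mol. The blind forecast of -38.0 kcal/mol for the reaction energy in electronic energy between the separate, relaxed molecules of the two sides at ωB97M-V/def2-TZVP//B3LYP-D3(BJ)/def2-SVP in the gas phase was 7.0 kcal/mol too high.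

What becomes of the same saddle point in other kinds of energy? With the vibrations counted in, going from electronic energy to electronic energy with zero-point energy at B3LYP-D3(BJ)/def2-SVP in the gas phase moves the barrier, counted from the separated molecules, by 0.5 kcal/mol, which counts as about the same. One kind further, going from electronic energy to enthalpy at B3LYP-D3(BJ)/def2-SVP in the gas phase moves the barrier, counted from the separated molecules, by 0.1 kcal/mol, which counts as about the same. The next kind comes out as a 24.8 kcal/mol barrier in free energy (harmonic, 1 atm) above the separated molecules at ωB97M-V/def2-TZVP//B3LYP-D3(BJ)/def2-SVP in the gas phase. With the low modes treated after Grimme the result is a 25.3 kcal/mol barrier in free energy (low modes after Grimme, 1 atm) above the separated molecules at ωB97M-V/def2-TZVP//B3LYP-D3(BJ)/def2-SVP in the gas phase.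

The standard state of a free energy fixes the concentration or pressure at which every species is counted, and for dissolved species the usual choice is one mole per litre. Quoted for that state, the saddle point stands at a 22.9 kcal/mol barrier in free energy (harmonic, 1 M) above the separated molecules at ωB97M-V/def2-TZVP//B3LYP-D3(BJ)/def2-SVP in the gas phase.

From where else can one count? The two partners form a complex on their way, and from it the calculation has a 15.1 kcal/mol barrier in electronic energy above the complex of the two partners at ωB97M-V/def2-TZVP//B3LYP-D3(BJ)/def2-SVP in the gas phase.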